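The question: which bonds change in `C[C:9](C)([OH:3])[C:8](C)(C)[CH:2]=O>>C[C:9](C)=[C:8](C)C.O=[CH:2][OH:3]`, and what barrier does this step carry? The ring of four reacting atoms at the saddle point runs C2, O3, C9, C8 and closes back on C2. The class of this step gathers steps that start from one molecule, drawn from two public data sets and recomputed at one level, in each of which, as here, a carbon-oxygen bond forms, a carbon-carbon bond breaks, a carbon-oxygen bond breaks and a carbon-carbon single bond becomes a double bond. Of a structure only the changing bonds, and which of them have an atom in common, decide on membership; 10 non-hydrogen atoms is the largest member's size. The reactant is one open-chain molecule, a beta-hydroxy aldehyde with seven carbons and two oxygens. C2 is the aldehyde carbon: it bears one hydrogen and a doubly bound oxygen, and a single bond joins it to C8. C8 bears two methyl groups and no hydrogen, and a single bond joins it to C9. C9 bears two methyl groups and the hydroxyl group whose oxygen is O3. C2-O3 forms, joining the aldehyde carbon to the hydroxyl oxygen. C8-C2 breaks, which separates the aldehyde carbon from the carbon skeleton. C9-O3 breaks, which parts C9 from its oxygen. C9-C8 rises to a double bond. Two molecules result. One is an alkene whose double bond joins C8 and C9, each of them now bearing two methyl groups and nothing else. The other is formic acid, where C2 bears its hydrogen, the doubly bound oxygen and O3 as its hydroxyl group. Measured from the minimum at the reactant end of the path, the two barriers share one level, B3LYP-D3(BJ)/def2-SVP, which also gave geometries and harmonic frequencies; the gas counts as ideal, 1 atm, 298.15 K; in this class one molecule passes through the saddle point. To reach a free energy of activation the electronic barrier is corrected for zero-point energy, for thermal enthalpy and, through minus the temperature times its change, for entropy. In free energy the barrier of this step reads 48.0 kcal/mol, in electronic energy 49.4 kcal/mol: they differ by the correction, -1.4 kcal/mol. 325 steps of the class are counted: their median correction is -2.8 kcal/mol, and four of five run from -4.6 kcal/mol to -1.5 kcal/mol; this step's correction lies over that range. The rule to carry over: electronic barrier less 2.8 kcal/mol gives the barrier in free energy, within 1.8 kcal/mol for at least four in five counted steps. The rule's answer for this step is 46.6 kcal/mol, the calculated barrier 48.0 kcal/mol; they part by 1.4 kcal/mol: inside the margin; the margin is the greater distance from the median to an end of the range, so a step past the end nearer the median may still fall inside it.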